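`O=c1o[c:9](-c2ccccc2)[cH:1][cH:3][cH:8]1.Cl[C:4]#[CH:5]`

I start with the drawing. The phenyl group sits on C9, and the ring oxygen is bonded to C9 as well. C8 carries a hydrogen and is bonded to the lactone carbonyl carbon. C1 and C3 each carry a hydrogen. On the partner, chlorine sits on C4 and hydrogen on C5.

Here is the step as drawn: `O=c1o[c:9](-c2ccccc2)[cH:1][cH:3][cH:8]1.Cl[C:4]#[CH:5]>>O=C1O[C@@:9]2(c3ccccc3)[CH:1]=[CH:3][C@@H:8]1[CH:5]=[C:4]2Cl`.

As drawn, from left to right, this step is a Diels-Alder reaction of a 2-pyrone with an alkyne.

I commit to the bonds. C8-C5 forms. C9-C4 forms. C3-C1 rises to a double bond. C1-C9 drops to a single bond. C8-C3 drops to a single bond. C5-C4 goes from triple to double.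

How high is the climb? I have only the forecaster's reasoning to go on here. The forecaster reasoned that the chlorine would be a modest activator. It assumed that the alkyne would have no strong electron-withdrawing group to help. It judged that C9 with its phenyl group meeting the chlorinated C4 would add some cost. The barrier should sit in the range of a poorly activated thermal partner.

How far downhill does it go? The forecaster reasoned that two new sigma bonds would replace one pi bond of the diene and one of the alkyne. That trade should make the step exothermic. It expected the lost delocalization of the pyrone and the bicyclic lactone bridge to trim the gain.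

Now I need a convention. Energies are given in electronic energy at ωB97M-V/def2-TZVP//B3LYP-D3(BJ)/def2-SVP in the gas phase, unless something else is named, and a barrier is counted from the separated molecules.

I begin with the bare number. The calculation gives a 23.4 kcal/mol barrier in electronic energy above the separated molecules at ωB97M-V/def2-TZVP//B3LYP-D3(BJ)/def2-SVP in the gas phase.

As for the height of the climb, the blind forecast of 28.0 kcal/mol for the barrier in electronic energy above the separated molecules at ωB97M-V/def2-TZVP//B3LYP-D3(BJ)/def2-SVP in the gas phase lies 4.6 kcal/mol over the calculated value.

I add the zero-point term and read a 24.0 kcal/mol barrier in electronic energy with zero-point energy above the separated molecules at ωB97M-V/def2-TZVP//B3LYP-D3(BJ)/def2-SVP in the gas phase.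

Enthalpy is my next kind of energy, with a 23.3 kcal/mol barrier in enthalpy above the separated molecules at ωB97M-V/def2-TZVP//B3LYP-D3(BJ)/def2-SVP in the gas phase.

Then I go to free energy and find a 36.2 kcal/mol barrier in free energy (harmonic, 1 atm) above the separated molecules at ωB97M-V/def2-TZVP//B3LYP-D3(BJ)/def2-SVP in the gas phase.

The treatment after Grimme gives each vibration an entropy between that of a harmonic oscillator and that of a free rotor, closer to the rotor the softer the vibration, while zero-point energy and enthalpy stay harmonic. With it I get a 36.3 kcal/mol barrier in free energy (low modes after Grimme, 1 atm) above the separated molecules at ωB97M-V/def2-TZVP//B3LYP-D3(BJ)/def2-SVP in the gas phase.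

Now the standard state. The harmonic treatment comes to a 34.3 kcal/mol barrier in free energy (harmonic, 1 M) above the separated molecules at ωB97M-V/def2-TZVP//B3LYP-D3(BJ)/def2-SVP in the gas phase. The treatment after Grimme comes to a 34.4 kcal/mol barrier in free energy (low modes after Grimme, 1 M) above the separated molecules at ωB97M-V/def2-TZVP//B3LYP-D3(BJ)/def2-SVP in the gas phase.

So far I have counted from the separated molecules. The two partners also form a complex at the reactant end of the path. From there I read a 28.6 kcal/mol barrier in electronic energy above the complex of the two partners at ωB97M-V/def2-TZVP//B3LYP-D3(BJ)/def2-SVP in the gas phase. The same zero yields a 32.7 kcal/mol barrier in free energy (harmonic, 1 M) above the complex of the two partners at ωB97M-V/def2-TZVP//B3LYP-D3(BJ)/def2-SVP in the gas phase.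

I still want the gap between the two zeros. Counted from the complex of the two partners the barrier in electronic energy at B3LYP-D3(BJ)/def2-SVP in the gas phase is 6.6 kcal/mol higher than counted from the separated molecules. One caution: in a basis of this size each partner borrows the other's basis functions once the two are close, which lowers the complex and the transition state by a few kcal/mol against the separated molecules (basis-set superposition).

Now I turn to where the step leads.

The path has a -30.6 kcal/mol reaction energy in electronic energy between the minima at the two ends of the path at B3LYP-D3(BJ)/def2-SVP in the gas phase.

I also find a -36.1 kcal/mol reaction energy in electronic energy between the minima at the two ends of the path at ωB97M-V/def2-TZVP//B3LYP-D3(BJ)/def2-SVP in the gas phase.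

The two sides show a -41.5 kcal/mol reaction energy in electronic energy between the separate, relaxed molecules of the two sides at ωB97M-V/def2-TZVP//B3LYP-D3(BJ)/def2-SVP in the gas phase.

The blind forecast of -33.0 kcal/mol for the reaction energy in electronic energy between the separate, relaxed molecules of the two sides at ωB97M-V/def2-TZVP//B3LYP-D3(BJ)/def2-SVP in the gas phase lies 8.5 kcal/mol over the calculated value.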